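What could the forecaster see? It had the drawn step: `O=S(=O)(C)c1ccc(cc1)-n1c(-c2cc(Br)co2)[c:1]([Cl:7])nc1.C[S-:6]>>c1c(ccc(S(=O)(=O)C)c1)-n1c(-c2cc(co2)Br)[c:1]([S:6]C)nc1.[Cl-:7]`. It also had the bonds that change, the level, the medium and what was asked. It had no number of the calculation.

The drawing shows an attack of an anion at a halogen-bearing aromatic carbon.

Which atoms take part? In the substrate C1 carries Cl7, and S6 is the sulfur of the methanethiolate. The C1-S6 bond forms and the C1-Cl7 bond breaks. The substrate also carries a sulfonyl-bearing aryl group on a ring nitrogen and a bromofuryl group on the carbon beside C1.

How high should the barrier be? The forecaster reasoned that the ring would be a poor acceptor of negative charge. It thought the neighbouring ring nitrogen and the sulfonyl group would give some help. The forecaster reasoned that the thiolate would bind tightly to the substrate, and that giving up this binding would cost energy. The forecaster judged the thiolate a soft and only moderately basic nucleophile. From these points the forecaster inferred a figure for the barrier.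

How would the transition state look? The forecaster expected chloride to be a fair leaving group and the ring to stabilise an addition intermediate poorly. It pictured sulfur arriving as chlorine departs, with both groups partly bound. It expected C1-Cl7 to be clearly stretched and C1-S6 to stay longer than the final bond.

Now the calculation. Behind both geometries and energies stands OrbMol v2, a neural network potential. Gas-phase electronic energy is meant, measured from the partners' complex, where nothing else is named.

How large is the barrier? The step has a barrier of 13.0 kcal/mol. The blind forecast of 24.0 kcal/mol for the barrier lies 11.0 kcal/mol over the calculated value. The path was traced from one starting conformer.

And the energy of the whole step? The calculation arrives at a reaction energy that comes to -39.9 kcal/mol from start to end of the path, with the products together as one complex.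

What of the charge on the two partners? GFN2-xTB gave the Wiberg bond orders and the charges. The methanethiolate has given up charge at the transition state. The substrate has taken up charge at the transition state.

Where does the sulfur stand at the saddle point? The finished bond stands at a C1-S6 distance of 1.75 Å at the path's end. Against that stands a C1-S6 distance of 2.43 Å at the saddle point. The forecast of 2.20 Å for C1-S6 is 0.23 Å shorter than the calculated value. The same contact carries a bond order of 0.34 for C1-S6.

And the chlorine, where does it stand? The bond to chlorine carries a bond order of 0.94 for C1-Cl7. Next to a C1-Cl7 distance of 1.71 Å at the reactant end of the path stands a C1-Cl7 distance of 1.76 Å in the transition structure. The guess of 2.10 Å for C1-Cl7 is 0.34 Å longer than the calculated value. The potential was trained to match ωB97M-V/def2-TZVPD. The energy of the saddle point was lowered by three tenths of a kcal/mol, a correction fitted to DFT on related steps.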